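Labels first, then bonds. `CC([CH:14]=[CH2:9])[CH2:4][C:6](=O)[NH2:5]>>CC([CH:14]([CH3:9])[NH2:5])[CH:4]=[C:6]=O` is the first reaction. I go through its named atoms in the reactant `CC([CH:14]=[CH2:9])[CH2:4][C:6](=O)[NH2:5]`. C6 is the carbonyl carbon of a primary amide. N5 is the amide nitrogen and carries two hydrogens. C4 is the methylene carbon next to the carbonyl, and H4 is one of its two hydrogens. C14 is the inner carbon of a vinyl group. C9 is the terminal methylene carbon of that vinyl group. Unlabelled are the carbonyl oxygen, a methyl group, and the methine carbon that carries the methyl and links C4 to C14.

`C[C:12](N[CH:8]=[O:3])=[C:10](C)C>>C[C:12]12N[CH:8]1[O:3][C:10]2(C)C` is the second reaction. Its reactant `C[C:12](N[CH:8]=[O:3])=[C:10](C)C` is a formamide on an alkene. C8 is the formyl carbon, with one hydrogen. O3 is the formyl oxygen. C12 is the alkene carbon that bears the nitrogen and one methyl group. C10 is the other alkene carbon and bears two methyl groups. The nitrogen, with its one hydrogen, sits between C8 and C12 and has no label.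

Back to the amide. Two bonds break. C4-H4 breaks, and C6-N5 breaks. Two bonds form. C9-H4 forms; the terminal methylene is now a methyl group. N5-C14 forms; the amino group now stands on the former inner vinyl carbon. C14-C9 drops to a single bond. C4-C6 rises to a double bond. C6 keeps its double bond to oxygen. The product `CC([CH:14]([CH3:9])[NH2:5])[CH:4]=[C:6]=O` ends in a ketene group. I commit: the amide is gone, the vinyl group is gone, and a primary amine and a ketene stand in their place. At the saddle point the reacting atoms form a ring of six: C4, H4, C9, C14, N5, C6.

Now the formamide. Two bonds form and none breaks. C12-C8 forms. C10-O3 forms. C12-C10 drops to a single bond. C8-O3 drops to a single bond. At the saddle point the reacting atoms form a ring of four: C12, C8, O3, C10. The product is `C[C:12]12N[CH:8]1[O:3][C:10]2(C)C`. It holds a ring of four with the oxygen in it and a ring of three with the nitrogen in it. The two rings share one bond, the new bond C12-C8. The alkene and the formyl group are gone.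

What is alike, I read off the drawings. Each reactant is one open chain with a carbon-carbon double bond and a carbonyl group bonded to nitrogen. Each has six carbons, one nitrogen and one oxygen. I count the bonds to hydrogen: eleven in each reactant. In each, the alkene ends up single.

The differences I can read off too. In the first reaction the nitrogen changes its partner and the oxygen stands by; in the second reaction the oxygen takes a new bond and the nitrogen stands by. The first reaction keeps an open chain; the second reaction ends in two fused rings. The first reaction hands a hydrogen from carbon to carbon; the second reaction leaves all eleven bonds to hydrogen where they were. The substitution differs also: a vinyl group with three hydrogens against an alkene with none.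

Read off the two drawings, one or more of the bonds that form or break in the first reaction end at a hydrogen atom, in the second reaction none does; both start from one molecule and end as one.

The level is ωB97M-V/def2-TZVP on geometries from B3LYP-D3(BJ)/def2-SVP in the gas phase throughout; each barrier is counted from the minimum at the reactant end of the path. A frequency calculation at B3LYP-D3(BJ)/def2-SVP gives the zero-point and thermal terms; the temperature is 298.15 K.

The first reaction's barrier in kcal/mol: electronic energy 84.2; with zero-point energy 82.0; enthalpy 80.9; free energy (harmonic, 1 atm) 83.6; free energy (low modes after Grimme, 1 M) 83.2.

The second reaction's barrier in kcal/mol: electronic energy 83.2; with zero-point energy 80.9; enthalpy 80.4; free energy (harmonic, 1 atm) 81.8; free energy (low modes after Grimme, 1 M) 81.7.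

A move of the standard state from 1 atm to 1 M changes neither free-energy barrier: one species goes in and one saddle point comes out in each reaction. What is left of the last step once the standard state is set aside, -0.4 in the first reaction and -0.1 kcal/mol in the second, is the low modes' treatment after Grimme.

With the hydrogen and nitrogen shift set beside the double ring closure, counted as the first reaction's barrier less the second's, the gap is +1.0 kcal/mol in electronic energy and +1.5 kcal/mol in free energy (low modes after Grimme, 1 M): it has moved by no more than 1.0 kcal/mol. For the carbon-to-carbon passage of H4, -2.2 kcal/mol is the first reaction's zero-point step; the 830 reactions from one molecule, where a hydrogen goes from carbon to carbon, have a median of -3.7, with the first tenth at -5.2 and the last at -2.7 kcal/mol: it lies above the last. In the ring closure of C12, C8, O3 and C10, where all four atoms are carbon or oxygen, -2.3 kcal/mol is the second reaction's zero-point step; the 2,894 reactions from one molecule with no hydrogen among the atoms whose bonds form or break, whose changing bonds close a ring of four, have a median of -1.9, with the first tenth at -3.3 and the last at -0.8 kcal/mol: it lies between the two tenths. Side by side, for the amide and the formamide, adding zero-point energy moves the first reaction's barrier by -2.2 and the second's by -2.3 kcal/mol: about the same step in both. Back to my count of bonds to hydrogen: above 2,500 cm-1 the first reaction has eleven modes in the reactant and ten at the saddle point, the second eleven and eleven; in both the first count equals the number of bonds to hydrogen atoms. H4 is in passage in the amide, where C4-H4 breaks and C9-H4 forms, and of the two zero-point steps the modes above 2,500 cm-1 give -5.2 in the first reaction and 0.0 kcal/mol in the second, 5.2 kcal/mol apart, the lower in the first reaction; all other modes together give +3.0 in the first and -2.3 kcal/mol in the second. Among pairs drawn up like mine, in 79 of 100 pairs of this kind the zero-point step is the lower where a hydrogen is among the atoms whose bonds form or break; in this pair the two steps are about the same.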